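`[N-:8]=[N+:9]=[O:4].CC(C)[C:2]#[C:1]C`

I start with the ring. Five atoms make it: O4, N9 and N8 from one molecule, C2 and C1 from the other. The reaction as drawn is `[N-:8]=[N+:9]=[O:4].CC(C)[C:2]#[C:1]C>>CC(C)[c:2]1[n:8][n:9][o:4][c:1]1C`. The step drawn here, read from left to right, is a 1,3-dipolar cycloaddition of nitrous oxide to an alkyne.

I read the structures one at a time. The left-hand molecule is `[N-:8]=[N+:9]=[O:4]`. It is a chain: N8 at one end, N9 in the middle, O4 at the other end. N8 bears the formal negative charge and N9 the formal positive one. O4 carries no formal charge. The alkyne is `CC(C)[C:2]#[C:1]C`. C2 bears the isopropyl group. C1 bears the methyl group. The two carbons differ, and the drawing says which goes where: O4 goes to C1, N8 goes to C2. Two bonds form, O4-C1 and N8-C2. No bond breaks as drawn. N9 takes no new bond; it stays between N8 and O4. C1-C2 links the two carbons on both sides of the arrow. The product is `CC(C)[c:2]1[n:8][n:9][o:4][c:1]1C`. I trace its ring: C2, N8, N9, O4, C1, and back to C2. Each ring carbon keeps its group: the isopropyl group on C2, the methyl group on C1. That settles the drawing. What is open is the path.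

Energies come next, and bond orders with them. Energies are given in electronic energy at B3LYP-D3(BJ)/def2-SVP in the gas phase and a barrier is counted from the complex of the two partners, unless something else is named. In the same way, by bond order is meant the Wiberg bond order in the IAO basis, by charge the IAO charge.

Now I look at O4-C1 and N8-C2. Once 24% of the stretch of the path in which the bonds change lies behind, the electronic energy at B3LYP-D3(BJ)/def2-SVP in the gas phase has come to 26.6 kcal/mol above the complex of the two partners; O4-C1 measures 2.26 Å (bond order 0.19), N8-C2 measures 2.12 Å (0.27).

Next I want the top. Where does the transition state lie? The transition state is reached at 32% of the stretch of the path in which the bonds change. How high does the path go there? The calculation gives a barrier of 27.4 kcal/mol in electronic energy above the complex of the two partners at B3LYP-D3(BJ)/def2-SVP in the gas phase. Beside it stands a barrier of 31.6 kcal/mol in electronic energy above the complex of the two partners at ωB97M-V/def2-TZVP//B3LYP-D3(BJ)/def2-SVP in the gas phase.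

Is that transition state early or late? Early or late is judged here by the bond orders: on average the two forming bonds have come 26% of their way at the transition state (early under 40%, late over 60%), which makes it early; the place on the way, in per cent of the stretch, is a second measure. Along the path the bonds change in one stage.

I return to O4-C1 and N8-C2. Once 98% of the stretch of the path in which the bonds change lies behind, the electronic energy at B3LYP-D3(BJ)/def2-SVP in the gas phase has come to 29.8 kcal/mol below the complex of the two partners; O4-C1 measures 1.43 Å (bond order 1.06), N8-C2 measures 1.42 Å (1.18).

Next, the path goes on beyond the point at 98% of that stretch: the energy there is still 9.4 kcal/mol above the minimum at the product end of the path. I finish with a reaction energy that comes to -39.2 kcal/mol in electronic energy between the minima at the two ends of the path at B3LYP-D3(BJ)/def2-SVP in the gas phase.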